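In `N[C:3](O[N:8]=[CH2:6])=[O:9]>>N[C:3]12O[N:8]1[CH2:6][O:9]2`, C3-N8 and C6-O9 have to be made and the double bonds C3-O9 and C6-N8 have to give way: what kind of step is that, and how far does its barrier move between two kinds of calculation?

This step is classed by the bonds that change in it: a carbon-nitrogen bond forms, a carbon-oxygen bond forms, a carbon-nitrogen double bond becomes a single bond and a carbon-oxygen double bond becomes a single bond; the other members are steps that start from one molecule, taken from two public data sets and computed anew, that share this pattern. In the steps of one class the same bonds change and the same ones share an atom; the members have at most 8 non-hydrogen atoms.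

Let us read the drawing slowly. The reactant is a single open-chain molecule. At one end stands the methylene carbon C6, doubly bonded to N8. N8 carries a single bond to the chain oxygen, which has no label, and that oxygen is singly bonded to C3. C3 is a carbonyl carbon: it holds O9 by a double bond and also bears an amino group. The chain oxygen lies between C3 and N8, and these two atoms join as C3-N8 forms. C6 and O9, the terminal atoms of the two double bonds, join as C6-O9 forms. C3-O9 drops to a single bond, and C6-N8 drops to a single bond.

The product has two rings fused at the new C3-N8 bond: one holds C3, N8 and the chain oxygen, the other C3, N8, C6 and O9. C3 now bears four single bonds, to the amino nitrogen, the chain oxygen, N8 and O9. N8 bears three, to the chain oxygen, C3 and C6. C6 is a methylene carbon between N8 and O9.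

Both barriers are electronic energies in the gas phase, counted from the minimum at the reactant end of the path, on geometries from B3LYP-D3(BJ)/def2-SVP. 53.4 kcal/mol at M06-2X/def2-TZVP, 51.4 kcal/mol at ωB97M-V/def2-TZVP: this step's barrier moves by -2.0 kcal/mol between the two. The 36 steps of its class computed alike show -1.5 kcal/mol in the median for that change, eight of ten between -2.5 kcal/mol and -0.4 kcal/mol: this step lies inside that span. The barrier at ωB97M-V/def2-TZVP of a next step computed alike is estimated by its barrier at M06-2X/def2-TZVP with the class's median added, give or take 1.1 kcal/mol: eight of ten or more of the counted steps lay inside. Two distances for this step: 2.0 kcal/mol between its barriers at M06-2X/def2-TZVP and at ωB97M-V/def2-TZVP as they stand, 0.5 kcal/mol once the median is added (51.9 kcal/mol): the latter is within the allowance. The 36 steps counted include this step.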